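In the azide `N#CC[N:2]=[N+:8]=[N-:9]`, a cyanomethyl group sits on the substituted nitrogen N2, with the cyano group joined to N2 through a methylene carbon. N2, N8 and N9 form an unbranched chain, and as drawn N8 bears a formal plus charge and the terminal nitrogen N9 a formal minus charge. In the alkyne `CS[C:7]#[CH:5]`, C5 and C7 are joined by the triple bond; a methylthio group sits on C7, and C5 bears a hydrogen. Each molecule has two different ends, and two orientations are open.

Each path forms two bonds and breaks none. On the substituted carbon at terminal nitrogen path, N2-C5 and N9-C7 form, and the product is `CS[c:7]1[cH:5][n:2](CC#N)[n:8][n:9]1`, with the methylthio carbon beside N9. On the substituted carbon at substituted nitrogen path, N2-C7 and N9-C5 form, and the product is `CSc1cnnn1CC#N`, with the methylthio carbon bonded directly to the cyanomethyl nitrogen.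

The forecaster reasoned that the cyanomethyl group would pull electron density out of the azide. The forecaster reasoned that the decisive contact would run from the filled orbital of the alkyne to the empty orbital of the azide. The forecaster reasoned that the sulfur lone pair would make C5 the negative carbon and leave C7 the positive one. The forecaster judged that N9 would be the end that a nucleophile engages. From this one would expect C5 to pair with N9 and C7 to pair with N2. The forecaster expected that the neighbouring methylthio and cyanomethyl groups on that path would take back only part of this advantage. The forecaster expected that the substituted carbon at substituted nitrogen path would have the lower barrier.

Unless something else is named, an energy here is an electronic energy at ωB97M-V/def2-TZVP on geometries from B3LYP-D3(BJ)/def2-SVP in the gas phase, and a barrier is counted from the separated molecules. The blind forecast that the substituted carbon at substituted nitrogen path would have the lower barrier does not hold: the barrier in electronic energy above the separated molecules at ωB97M-V/def2-TZVP//B3LYP-D3(BJ)/def2-SVP in the gas phase on the substituted carbon at substituted nitrogen path, 17.5 kcal/mol, and that on the substituted carbon at terminal nitrogen path, 17.8 kcal/mol, are about the same.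

The two transition states can now be taken bond by bond. Charges are IAO charges and bond orders are Wiberg bond orders in the IAO basis, at B3LYP-D3(BJ)/def2-SVP. Take the substituted carbon at terminal nitrogen path, where N2-C5 stands at 24% of its change in bond order at the transition state of the substituted carbon at terminal nitrogen path, and N9-C7 stands at 20% of its change in bond order. N2-C5 and N9-C7 are about equally far along at the transition state of the substituted carbon at terminal nitrogen path. The alkyne carbons at this saddle point show C5 with a charge of -0.22 e at the transition state of the substituted carbon at terminal nitrogen path and C7 with a charge of -0.22 e.

The optimised structure on the substituted carbon at substituted nitrogen path has the reacting atoms in a ring of five atoms. There, N2-C7 stands at 20% of its change in bond order at the transition state of the substituted carbon at substituted nitrogen path, and N9-C5 stands at 24% of its change in bond order. At the transition state of the substituted carbon at substituted nitrogen path, N9-C5 and N2-C7 are about equally far along. The alkyne carbons at this saddle point show C7 with a charge of -0.17 e at the transition state of the substituted carbon at substituted nitrogen path and C5 with a charge of -0.24 e.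

On the gap itself, the barrier in electronic energy above the separated molecules at ωB97M-V/def2-TZVP//B3LYP-D3(BJ)/def2-SVP in the gas phase of the substituted carbon at terminal nitrogen path and that of the substituted carbon at substituted nitrogen path lie 0.3 kcal/mol apart, which counts as about the same. The substituted carbon at substituted nitrogen path and the substituted carbon at terminal nitrogen path lie too close to name a winner.

Two questions remain on the saddle points: where they stand on the path, and what the azide ends carry. The transition state is early in both paths. At the azide ends, the two paths are about the same in the charge on N2 and the charge on N9, all at the transition state. Between the two ring products, the reaction energy in electronic energy between the separate, relaxed molecules of the two sides at ωB97M-V/def2-TZVP//B3LYP-D3(BJ)/def2-SVP in the gas phase on the substituted carbon at substituted nitrogen path, -72.8 kcal/mol, and that on the substituted carbon at terminal nitrogen path, -72.8 kcal/mol, are about the same. The geometry calculation supplies its own pair of barriers, and the barrier in electronic energy above the separated molecules at B3LYP-D3(BJ)/def2-SVP in the gas phase on the substituted carbon at substituted nitrogen path, 11.5 kcal/mol, and that on the substituted carbon at terminal nitrogen path, 12.4 kcal/mol, are about the same.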